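Which groups sit at the reacting atoms of `N#C[C:6]1(C#N)[CH2:7][N:2]1c1ccccc1>>N#C[C-:6](C#N)[N+:2](c1ccccc1)=[CH2:7]`? Two cyano groups stand on C6, a phenyl group stands on N2, and C7 is a methylene carbon with two hydrogens.

As drawn, from left to right, this step is a ring opening of an aziridine to an azomethine ylide.

What is the reactant? It is a neutral molecule with a formal charge on none of its atoms. It holds a three-membered ring of one nitrogen and two carbons. In that ring N2 is bonded to both C6 and C7, and C6 and C7 are bonded to each other. C6 bears no hydrogen: its two remaining bonds go to the carbons of the cyano groups. N2 has three bonds as drawn, two in the ring and the third to a carbon of the phenyl group.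

Which bonds change? The bond that breaks is C6-C7, the ring bond between the carbon with the two cyano groups and the methylene carbon. It is the one bond that breaks, and none is drawn as forming. N2-C7 rises to a double bond. The bond between N2 and C6 is drawn single on both sides.

What is new in the product, `[CH2:7]=[N+:2](c1ccccc1)[C-:6](C#N)C#N`? The ring is gone, and C6, N2 and C7 make an open chain. N2 now bears a formal positive charge and the double bond to the methylene end C7. C6 now bears a formal negative charge beside its two cyano groups, and the molecule as a whole remains neutral.

Electronic energies in the gas phase, barriers from the reactant at its lowest located minimum; both levels on geometries from B3LYP-D3(BJ)/def2-SVP. This step's barrier reads 24.3 kcal/mol at B3LYP-D3(BJ)/def2-SVP and 32.3 kcal/mol at ωB97M-V/def2-TZVP, a move by +8.0 kcal/mol. That move has a median of +8.1 kcal/mol in its class (57 steps computed alike) and runs from +7.3 kcal/mol to +8.3 kcal/mol in eight of ten: this step lies inside that span. What to allow for on a next step of this class computed alike: 0.8 kcal/mol around the barrier at B3LYP-D3(BJ)/def2-SVP with the class's median added, as in eight of ten or more of these steps. For this step the sum is 32.4 kcal/mol and the barrier at ωB97M-V/def2-TZVP 32.3 kcal/mol: 0.1 kcal/mol apart, within the allowance.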